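`O=[C:8]([CH:4]=[N+:6]=[N-:7])[CH2:3]CC(F)(F)F>>[N:7]#[N:6].O=[C:8]=[CH:4][CH2:3]CC(F)(F)F`

`O=[C:8]([CH:4]=[N+:6]=[N-:7])[CH2:3]CC1CCC1>>[N:7]#[N:6].O=[C:8]=[CH:4][CH2:3]CC1CCC1`

Each of the two reactions drawn here, read from left to right, is a Wolff rearrangement.

The two structures differ at one place: the trifluoromethyl member carries a trifluoromethyl group where the cyclobutyl member carries a cyclobutyl group, a ring of four carbon atoms joined to the chain through one ring carbon. Each reactant is a diazo ketone. The carbonyl carbon C8 bears the diazo carbon C4 on one side and the methylene carbon C3 on the other; C4 carries one hydrogen and is joined to N6, and N7 is the end atom of the diazo unit. From C3 the chain runs to one other methylene, unlabelled, and that methylene holds the varied group. The group therefore sits one methylene away from C3, on no atom that gains or loses a bond. In both reactions, as drawn, C3-C8 breaks, C4-N6 breaks and C3-C4 forms, which carries C3 from C8 over to C4. C8-C4 rises to a double bond, and N6-N7 to a triple bond. The products are dinitrogen, made up of N6 and N7, and a ketene, in which C8 is doubly bonded to oxygen and to C4, and C4 bears C3 and its hydrogen. The ketene keeps the varied group of its member.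

The geometries come from B3LYP-D3(BJ)/def2-SVP for both levels; the two barriers have one kind of zero: the reactant at its lowest located minimum; at 1.0 kcal/mol or less a gap counts as too close to call; all barriers here are electronic energies in the gas phase.

At M06-2X/def2-TZVP the calculation gives 39.0 kcal/mol for the trifluoromethyl member and 37.4 kcal/mol for the cyclobutyl member; between the two lies a gap of 1.6 kcal/mol, the cyclobutyl member being the lower.

The trifluoromethyl member comes to a barrier of 34.8 kcal/mol at ωB97M-V/def2-TZVP, the cyclobutyl member to one of 33.4 kcal/mol; the gap is 1.4 kcal/mol, and the lower barrier is the cyclobutyl member's.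

From M06-2X/def2-TZVP to ωB97M-V/def2-TZVP the trifluoromethyl member's barrier moves by -4.2 kcal/mol and the cyclobutyl member's by -4.0 kcal/mol; the gap between the two, counted as the cyclobutyl member's barrier less the trifluoromethyl member's, changes from -1.6 kcal/mol to -1.4 kcal/mol, by 0.2 kcal/mol.

Taking the counted pairs of the class together, 135 pairs of 108 reactions, a gap moves by 0.3 kcal/mol in the median where a barrier moves by 4.1 kcal/mol (sizes alone), and by 0.5 kcal/mol or less in eight pairs of ten; where the gap is called at M06-2X/def2-TZVP, in 82 pairs, the order holds at ωB97M-V/def2-TZVP in 81, turns in none and is too close to call in 1; the count holds this pair too.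

As for a further pair of this class, the estimate of the gap at ωB97M-V/def2-TZVP is the gap at M06-2X/def2-TZVP, to within 0.5 kcal/mol in eight cases of ten; a single barrier is another matter: its median move, 4.1 kcal/mol, is at least twice the gap's, 0.3 kcal/mol; what is counted is how the change of level carries through a pair, not the error of either level.

The gap of this pair moves by 0.2 kcal/mol, which lies within the 0.5 kcal/mol of eight in ten; the pair's order holds: the cyclobutyl member has the lower barrier at M06-2X/def2-TZVP and at ωB97M-V/def2-TZVP.

How often such an estimate holds was counted on some computed cases of the class; for further cases it may hold less often.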